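Which bonds change in `CS[C:3](=[S:9])[O:6][C@@H:5](C(F)(F)F)[CH3:4]>>CS[C:3]([SH:9])=[O:6].FC(F)(F)[CH:5]=[CH2:4]`, and how high is the barrier of that step?

As drawn, from left to right, this step is a Chugaev elimination.

Start with the bonds that have to be made and broken: H4-S9 forms, while H4-C4 and C5-O6 break. Three further bonds change their order: C4-C5, O6-C3 and C3-S9.

Now look at the reactant, `CS[C:3](=[S:9])[O:6][C@H:5]([CH3:4])C(F)(F)F`, a single molecule and a xanthate. Its thiocarbonyl carbon, C3, carries three groups: a methylthio group, the sulfur S9 by a double bond, and O6 by a single bond. O6 links C3 to C5. C5 bears one hydrogen, a trifluoromethyl group, O6 and C4, and it is a stereocentre as drawn. C4 is a methyl group on C5, and H4 is one of its three hydrogens. Read along the chain of the reacting atoms and you pass S9, C3, O6, C5, C4 and H4. At the saddle point these reacting atoms form a ring of six atoms, closed by H4 and S9. The methylthio group and the trifluoromethyl group keep all their own bonds.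

One molecule gives two. In one product, `CS[C:3](=[O:6])[SH:9]`, the former H4 sits on S9, C3-S9 drops to a single bond and O6-C3 rises to a double bond, so C3 bears a carbonyl oxygen, a thiol sulfur and the methylthio group. The other, `[CH2:4]=[CH:5]C(F)(F)F`, is an alkene: C4-C5 rises to a double bond, with C4 a methylene end and C5 bearing its hydrogen and the trifluoromethyl group.

Gas phase, electronic energies, barriers from the reactant at its lowest located minimum; the geometries come from B3LYP-D3(BJ)/def2-SVP. Between B3LYP-D3(BJ)/def2-SVP and ωB97M-V/def2-TZVP this step's barrier moves by +6.2 kcal/mol: from 42.5 kcal/mol to 48.7 kcal/mol. Among the 105 steps of its class computed alike the median move is +6.2 kcal/mol; between +5.3 kcal/mol and +7.5 kcal/mol lie eight of ten: this step lies inside that span. For a next step of this class computed alike: add the class's median to the barrier at B3LYP-D3(BJ)/def2-SVP and allow for 1.3 kcal/mol: in eight of ten or more of these steps the sum lay that near the barrier at ωB97M-V/def2-TZVP. On this step itself 42.5 kcal/mol with the median added gives 48.7 kcal/mol, 0.0 kcal/mol from the 48.7 kcal/mol at ωB97M-V/def2-TZVP: within that allowance; taken as it is, the barrier at B3LYP-D3(BJ)/def2-SVP misses that at ωB97M-V/def2-TZVP by 6.2 kcal/mol; this step is one of the 105 steps counted.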